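At the reactant end of the path I have two partners, each still as drawn. One is a small azide with a vinyl group on it, `C=C[N:2]=[N+:7]=[N-:6]`. The other is a terminal alkyne, `COC(C[C:9]#[CH:3])OC`, with a methylene link between the triple bond and an acetal carbon that carries two methoxy groups. What the drawing asks me to make from them is `C=C[n:2]1[n:7][n:6][cH:3][c:9]1CC(OC)OC`.

Now for the atoms, as any chemist would label them on a sketch. In the azide, N2 carries the vinyl group, N7 is the middle nitrogen with the formal plus charge, and N6 is the end nitrogen with the formal minus charge. In the alkyne, C3 is the end carbon with the hydrogen on it, and C9 is the inner carbon that carries the methylene group. C9-C3 is the triple bond as drawn.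

The drawing pairs these ends in one particular way: N2 goes to C9, and N6 goes to C3. N2-C9 and N6-C3 are the two bonds that form. Every atom of both partners is still there in the drawn product. That product holds a ring of five atoms, three nitrogens and two carbons. The two ends of the alkyne differ, and the drawing puts the acetal side chain on the ring carbon next to the nitrogen with the vinyl group.

The step drawn here, read from left to right, is a 1,3-dipolar cycloaddition of an azide to an alkyne.

In the calculation, the level is B3LYP-D3(BJ)/def2-SVP in the gas phase, the energies are given in electronic energy and a barrier is counted from the complex of the two partners, unless something else is named. On the bonds, the bond orders are of Wiberg's kind, in the IAO basis and the charges are IAO charges.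

The atoms to watch are N2 and C9 on one side of the new ring, and N6 and C3 on the other. At 25% of the stretch of the path in which the bonds change, the electronic energy at B3LYP-D3(BJ)/def2-SVP in the gas phase is 18.9 kcal/mol above the complex of the two partners, with N2-C9 at 2.29 Å (bond order 0.20), N6-C3 at 2.20 Å (0.26).

Where does the transition state lie? The transition state lies at 30% of the stretch of the path in which the bonds change.

How high is the top of the climb? The calculation finds a barrier that comes to 19.2 kcal/mol above the complex of the two partners, in electronic energy at B3LYP-D3(BJ)/def2-SVP in the gas phase. Right beside it stands a barrier that comes to 24.0 kcal/mol above the complex of the two partners, in electronic energy at ωB97M-V/def2-TZVP//B3LYP-D3(BJ)/def2-SVP in the gas phase.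

How far have the two forming bonds come at that point? At the transition state the two forming bonds stand, on average, at 22% of their change in bond order; under 40% counts as early and over 60% as late, so it is early; the per cent of the stretch measures something else, the place on the way. Along the path the bonds change in one stage.

Where do N2-C9 and N6-C3 stand further along the path? At 74% of the stretch of the path in which the bonds change, the electronic energy at B3LYP-D3(BJ)/def2-SVP in the gas phase is 15.8 kcal/mol below the complex of the two partners, with N2-C9 at 1.82 Å (bond order 0.81), N6-C3 at 1.54 Å (1.04).

The path goes on beyond the point at 74% of that stretch: the energy there is still 51.1 kcal/mol above the minimum at the product end of the path. The calculation gives a reaction energy that comes to -66.9 kcal/mol between the minima at the two ends of the path, in electronic energy at B3LYP-D3(BJ)/def2-SVP in the gas phase.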